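`CC(=O)O[C:3](/[CH:4]=[N:9]/C)=[N+:8]=[N-:5]`

In the starting material one carbon, C3, carries two groups: an acetoxy group, joined through its oxygen, and a diazo group, with N8 bonded to C3 and N5 as the terminal atom. Next to C3 stands C4, which bears one hydrogen and is double-bonded to N9, and N9 carries a methyl group. The step as drawn is `CC(=O)O[C:3](/[CH:4]=[N:9]/C)=[N+:8]=[N-:5]>>CC(=O)O[c:3]1[cH:4][n:9](C)[n:5][n:8]1`.

Read along the molecule: N5, N8, C3, C4, N9. That is a chain of five atoms with a nitrogen at each end. As drawn, N5 bears the formal negative charge and N8 the formal positive charge, while N9 bears no formal charge. There is one molecule on the left and no second partner, so the new bond has to join the two ends of that chain. N9-N5 forms and closes the ring. The product is a triazole: a five-membered ring of three nitrogens in a row and two carbons. Both nitrogens of the diazo group stay in the molecule, so nothing is lost as gas, and the product has the same atoms as the starting material. For a synthetic chemist, this is a molecule closing on itself with no reagent drawn. Inside the new ring, C4-C3 gains double-bond character and N9-C4 drops to a single bond.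

How high is the barrier to that closure?

Each number in a solvent rests on single points at the gas-phase geometries, in electronic energy at B3LYP-D3(BJ)/def2-SVP, and is set against the gas phase; the barrier is counted from the minimum at the reactant end of the path; up to 0.5 kcal/mol counts as about the same. For this ring closure the calculation finds a barrier of 6.2 kcal/mol in the gas phase. C3 carries the acetoxy group on both sides of the step, and N9 carries its methyl group on both sides as well. In acetonitrile the conductor-like model raises the barrier by 0.1 kcal/mol and SMD lowers it by 0.5 kcal/mol: both count as about the same as in the gas phase. C4 carries its one hydrogen on both sides of the step. In toluene the conductor-like model raises the barrier by 0.1 kcal/mol and SMD lowers it by 0.5 kcal/mol: both count as about the same as in the gas phase. In the conductor-like model the barrier comes out about the same in acetonitrile and in toluene: 0.0 kcal/mol apart. The carbonyl of the acetoxy group is drawn the same on both sides of the step. Charges are IAO charges. The labelled atoms are the five of the chain as drawn, N5, N8, C3, C4 and N9, and the bonds that change at them are N9-N5, which forms, C4-C3, N9-C4, N8-C3 and N8-N5. Signs aside, the labelled atoms bear 0.14 e less charge at the transition state than at the reactant end of the path. In every 100 steps computed alike whose labelled atoms bear over 0.10 e less charge, signs aside, at the transition state, acetonitrile in the conductor-like model lowers the barrier in 31, raises it in 34 and leaves it about the same in 35: this step belongs to the 35 with about the same barrier; in SMD acetonitrile leaves this step's barrier about the same.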